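`O=C(C(F)(F)F)[C:4]1=[C:5](C(F)(F)F)[C@H:7]2CC[C@@H:1]1[C:3]2=[O:2]`

A trifluoroacetyl group sits on C4 and a trifluoromethyl group on C5, the two carbons of the ring double bond in the ketone `O=C(C(F)(F)F)[C:4]1=[C:5](C(F)(F)F)[C@H:7]2CC[C@@H:1]1[C:3]2=[O:2]`. Neither C4 nor C5 carries a hydrogen. The molecule holds two carbonyl groups: the one at C3, with its oxygen O2, and the one inside the trifluoroacetyl group. Its two trifluoromethyl groups give it six fluorines in all.

The atoms next to that double bond are C1 and C7: C4 is joined to C1, and C5 to C7. C1 and C7 each carry one hydrogen, and a chain of two methylene carbons links them. C1 stands beside the carbon with the trifluoroacetyl group and C7 beside the carbon with the trifluoromethyl group, so the two ends of the molecule differ. The carbonyl carbon C3 is bonded to C1, C7 and O2, which makes it a one-carbon link between C1 and C7.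

In the reaction C1-C3 and C7-C3 break, and C3 leaves with O2 as carbon monoxide, `[C-]#[O+]`. The remaining molecule, `O=C(C(F)(F)F)[C:4]1=[CH:1]CC[CH:7]=[C:5]1C(F)(F)F`, is a diene: C1-C4 rises to a double bond, C5-C7 rises to a double bond, and C4-C5 drops to a single bond; in the carbon monoxide, C3-O2 rises to a triple bond.

We have computed 33 reactions of this reaction's class ourselves and counted them into a card (the numbers of one class's reactions, counted together); as drawn, each of them is a cheletropic loss of carbon monoxide from a cyclic ketone to a diene; without exception they start from a 7-norbornenone with groups on both carbons of the double bond; their size: 15 to 19 non-hydrogen atoms in all. A barrier counts from the minimum at the reactant end of the path; all energies are electronic, at ωB97M-V/def2-TZVP//B3LYP-D3(BJ)/def2-SVP in the gas phase. The card's median barrier is 38.1 kcal/mol, and eight of ten of its barriers lie between 35.6 kcal/mol and 39.3 kcal/mol. For a member left out, the estimate by the others' median lies 1.2 kcal/mol from its calculated barrier on the mean; it comes within two kcal/mol for 82% of the members. For this reaction the estimate, the median of the other members, is 38.1 kcal/mol. For this reaction the calculation gives a barrier of 34.5 kcal/mol. Held against the range that eight in ten of the card's barriers fill, this barrier lies under its lower end. The estimate missed by 3.6 kcal/mol, too high; that is larger than the card's mean error of 1.2 kcal/mol. The card tells the two breaking bonds by their length: in each of its reactions the shorter one and the longer one; at the saddle point, eight of ten of the card's reactions show the shorter breaking bond (C1-C3 here) at 1.96 Å to 2.10 Å; estimate 2.05 Å, calculation 1.93 Å; eight of ten of the card's reactions show the longer breaking bond (C7-C3 here) at 2.11 Å to 2.27 Å; estimate 2.15 Å, calculation 2.35 Å.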